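One bond has to break in `C[C@@H:2]1[CH:6]=[CH:7][C@H:8]1c1ccccc1>>C/[CH:2]=[CH:6]/[CH:7]=[CH:8]/c1ccccc1`: C2-C8, the ring bond that joins the carbon bearing the methyl group to the carbon bearing the phenyl group. Nothing in the drawing calls for a bond between atoms that are unconnected in the reactant. As drawn, C2-C6 rises to a double bond, C7-C8 rises to a double bond, and C6-C7 drops to a single bond. The reactant `C[C@@H:2]1[CH:6]=[CH:7][C@H:8]1c1ccccc1` holds a ring of four carbons with one double bond in it. Its two saturated ring atoms, C2 and C8, are stereocentres, and each carries one hydrogen alongside its substituent. The product `C/[CH:2]=[CH:6]/[CH:7]=[CH:8]/c1ccccc1` is an open chain with the methyl group at one terminus and the phenyl group at the other, and C6 and C7 stand in its middle, joined by the bond drawn single. As drawn, from left to right, this step is an electrocyclic ring opening of a cyclobutene.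

The drawing fixes which bonds differ between the two ends of the step. The height of the barrier and the position of the transition state along the bond change are matters for the calculation, and this discussion takes them up in the order in which the path meets them, from the reactant end onward. For all that concerns energies from here on, here the level is B3LYP-D3(BJ)/def2-SVP in the gas phase, energies are told in electronic energy and a barrier is measured from the minimum at the reactant end of the path, save where something else is named. Where bonds are discussed, by bond order is meant the Wiberg bond order in the IAO basis, by charge the IAO charge. The path has a single stage.

Where, then, along the stretch of changing bonds does the transition state lie? The transition state comes at 42% of the stretch of the path in which the bonds change. What do C2-C8 and the energy look like at that point? 42% of the way along the stretch of the path in which the bonds change, the electronic energy at B3LYP-D3(BJ)/def2-SVP in the gas phase lies 25.4 kcal/mol above the minimum at the reactant end of the path; C2-C8 measures 2.16 Å (bond order 0.54). Stated as the barrier of the step, the calculation gives a 25.4 kcal/mol barrier at B3LYP-D3(BJ)/def2-SVP in the gas phase, in electronic energy, above the minimum at the reactant end of the path. Beside it stands a 30.0 kcal/mol barrier at ωB97M-V/def2-TZVP//B3LYP-D3(BJ)/def2-SVP in the gas phase, in electronic energy, above the minimum at the reactant end of the path.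

How far has the bond change come at the transition state? Judged by how far the bond change has come at the transition state, 47% (under 40% early, over 60% late), the transition state is central; the per cent of the stretch says where it lies on the way, which is another measure. And at what point of the stretch has C2-C8 made half of its change? C2-C8 has made half of its change by 44% of the stretch of the path in which the bonds change.

The bond to look at beyond the transition state is again C2-C8. 77% of the way along the stretch of the path in which the bonds change, the electronic energy at B3LYP-D3(BJ)/def2-SVP in the gas phase lies 17.2 kcal/mol above the minimum at the reactant end of the path; C2-C8 measures 2.44 Å (bond order 0.20). At 77% of that stretch the path is not yet at its end: the energy there lies 31.9 kcal/mol above the minimum at the product end of the path. The calculation gives a reaction energy of -14.7 kcal/mol at B3LYP-D3(BJ)/def2-SVP in the gas phase, in electronic energy, between the minima at the two ends of the path.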